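Let us start with what the drawing shows. One partner is `[CH:9]#[N+:6][NH-:8]`: three heavy atoms in a row, C9 carrying one hydrogen, N6 in the middle with the formal positive charge, N8 at the other end with one hydrogen and the formal negative charge. The other partner is `CC(=O)N[CH:2]=[CH2:4]`. Its alkene carbon C2 bears the nitrogen of an acetamide group, and its neighbour C4 is a plain methylene end. So the two ends of the alkene are not alike, and neither are the two ends of the three-atom partner.

The product is `CC(=O)N[C@H:2]1[CH:9]=[N:6][NH:8][CH2:4]1`. Reading it against the starting structures, C9-C2 forms and N8-C4 forms. C9-N6, drawn triple at the start, is a double bond in the product. C2-C4 drops to a single bond. The substituted carbon C2 ends up next to C9, and the methylene C4 ends up on N8. At the saddle point the reacting atoms form a ring of five atoms: C9, N6, N8, C4 and C2.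

The saddle point and the minima on both sides of it were optimised at B3LYP-D3(BJ)/def2-SVP; every other level we write up is a single point on those structures. Now we need a convention for the energies: barriers are counted from the separated molecules; unless something else is named they are given in electronic energy, in the gas phase, at B3LYP-D3(BJ)/def2-SVP.

What remains open for us? How high is the barrier at the geometry's own level? And what does going to each of the other levels do to it?

We take the shifts before the barriers, beginning with the levels that share their functional name with the geometry's own. For the variant written without the dispersion suffix, in electronic energy in the gas phase, the change from B3LYP-D3(BJ)/def2-SVP to B3LYP/6-31G(d)//B3LYP-D3(BJ)/def2-SVP raises the barrier, counted from the separated molecules, by 4.1 kcal/mol. Next on the board, in electronic energy in the gas phase, the change from B3LYP-D3(BJ)/def2-SVP to B3LYP-D3(BJ)/def2-TZVP//B3LYP-D3(BJ)/def2-SVP raises the barrier, counted from the separated molecules, by 1.7 kcal/mol.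

Then come the two remaining levels, which carry one and the same basis set name. For one of them, in electronic energy in the gas phase, the change from B3LYP-D3(BJ)/def2-SVP to M06-2X/6-311+G(d,p)//B3LYP-D3(BJ)/def2-SVP raises the barrier, counted from the separated molecules, by 1.1 kcal/mol. For its companion, in electronic energy in the gas phase, the change from B3LYP-D3(BJ)/def2-SVP to ωB97X-D/6-311+G(d,p)//B3LYP-D3(BJ)/def2-SVP raises the barrier, counted from the separated molecules, by 2.3 kcal/mol.

With the shifts written down, we put the barriers themselves beside them, in the same order of levels: keeping the structures of the saddle point and of the minima on both sides as B3LYP-D3(BJ)/def2-SVP gave them, the barrier in electronic energy above the separated molecules in the gas phase is 7.1 kcal/mol at B3LYP-D3(BJ)/def2-SVP, 11.2 kcal/mol at B3LYP/6-31G(d), 8.8 kcal/mol at B3LYP-D3(BJ)/def2-TZVP, 8.2 kcal/mol at M06-2X/6-311+G(d,p) and 9.3 kcal/mol at ωB97X-D/6-311+G(d,p).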